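We begin with the ring in which the bonds change: at the saddle point it holds six atoms, and we read them off the reaction as drawn, `Cl[C:1]([CH:4]=[CH2:5])=[CH2:3].Fc1c(F)c(F)c(C[CH:7]=[O:8])c(F)c1F>>Fc1c(F)c(F)c(C[C@@H:7]2[CH2:3][C:1](Cl)=[CH:4][CH2:5][O:8]2)c(F)c1F`, as C3, C1, C4, C5, O8 and C7. Let us walk round it on the board. Chlorine stands on C1, and C7 carries a methylene group that bears the pentafluorophenyl ring. Two bonds form, C3-C7 and C5-O8. C1-C4 rises to a double bond. C3-C1 drops to a single bond, C4-C5 drops to a single bond, and C7-O8 drops to a single bond as well. As drawn, from left to right, this step is a hetero-Diels-Alder reaction of a diene with a heterodienophile.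

We have one set of structures for this step: the saddle point and the minima on both sides are optimised at B3LYP-D3(BJ)/def2-SVP, and each other level we discuss is a single point on those structures. So we put two questions to these levels. How high is the barrier at each of them? And how many kcal/mol separate each one from the level of the geometry? Before any energy goes on the board, we fix the convention: unless something else is named, an energy here is an electronic energy at B3LYP-D3(BJ)/def2-SVP in the gas phase and a barrier is counted from the separated molecules.

We take the shifts first, one level at a time, and in electronic energy in the gas phase, the change from B3LYP-D3(BJ)/def2-SVP to PBE0-D3(BJ)/def2-TZVP//B3LYP-D3(BJ)/def2-SVP moves the barrier, counted from the separated molecules, by 0.5 kcal/mol: the two values count as about the same. Next, in electronic energy in the gas phase, the change from B3LYP-D3(BJ)/def2-SVP to ωB97X-D/def2-SVP//B3LYP-D3(BJ)/def2-SVP raises the barrier, counted from the separated molecules, by 3.6 kcal/mol. Finally, with the basis set changed as well, in electronic energy in the gas phase, the change from B3LYP-D3(BJ)/def2-SVP to ωB97X-D/def2-TZVP//B3LYP-D3(BJ)/def2-SVP raises the barrier, counted from the separated molecules, by 6.4 kcal/mol.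

Now we write the barriers themselves beside those shifts: one set of structures, the saddle point and the minima on both sides as optimised at B3LYP-D3(BJ)/def2-SVP, gives a barrier in electronic energy above the separated molecules in the gas phase of 19.2 kcal/mol at B3LYP-D3(BJ)/def2-SVP, 19.7 kcal/mol at PBE0-D3(BJ)/def2-TZVP, 22.8 kcal/mol at ωB97X-D/def2-SVP and 25.6 kcal/mol at ωB97X-D/def2-TZVP.

That leaves the far end of the step, the product `Fc1c(F)c(F)c(C[C@@H]2CC(Cl)=CCO2)c(F)c1F` set against the two reactants. What do the same four levels give for the reaction energy? We write down first a reaction energy that comes to -29.3 kcal/mol in electronic energy between the separate, relaxed molecules of the two sides at B3LYP-D3(BJ)/def2-SVP in the gas phase. Beside it stands a reaction energy that comes to -33.2 kcal/mol in electronic energy between the separate, relaxed molecules of the two sides at PBE0-D3(BJ)/def2-TZVP//B3LYP-D3(BJ)/def2-SVP in the gas phase. The third entry on our board is a reaction energy that comes to -35.0 kcal/mol in electronic energy between the separate, relaxed molecules of the two sides at ωB97X-D/def2-SVP//B3LYP-D3(BJ)/def2-SVP in the gas phase. The column closes with a reaction energy that comes to -29.2 kcal/mol in electronic energy between the separate, relaxed molecules of the two sides at ωB97X-D/def2-TZVP//B3LYP-D3(BJ)/def2-SVP in the gas phase.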